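Bonds to make and break in `C[N@@H+:7](Cc1ccccc1)[BH3-:8].O=[C:3]=[O:4]>>C[N:7](Cc1ccccc1)[BH2:8].O=[CH:3][OH:4]`: H7-O4 and H8-C3 have to form, H7-N7 and B8-H8 have to break. As drawn, from left to right, this step is a transfer of two hydrogens from an amine borane to carbon dioxide. I read the left side. N7 carries a methyl group, a benzyl group, H7 and B8, with a formal plus charge on N7 and a formal minus charge on B8. B8 carries H8 and two further hydrogens. In carbon dioxide, C3 is double-bonded to O4 and to a second oxygen. On the right side, C3 holds the former H8, O4 holds the former H7, and C3-O4 drops to a single bond. N7 and B8 stay joined.

I take the saddle point and the minima on both sides as optimised at B3LYP-D3(BJ)/def2-SVP. Every other level is a single point on those structures. Two questions are open. How high is the barrier at each level? What reaction energy does each level give?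

Unless something else is named, barriers are counted from the separated molecules and given in electronic energy, in the gas phase, at B3LYP-D3(BJ)/def2-SVP. I begin with the level of the optimisation, where the calculation gives a barrier that comes to 16.3 kcal/mol in electronic energy above the separated molecules at B3LYP-D3(BJ)/def2-SVP in the gas phase. I stay with that basis set for the next single point, which yields a barrier that comes to 20.8 kcal/mol in electronic energy above the separated molecules at B3LYP/def2-SVP//B3LYP-D3(BJ)/def2-SVP in the gas phase. A second functional comes next, with three basis sets in turn. The first of them brings a barrier that comes to 21.8 kcal/mol in electronic energy above the separated molecules at M06-2X/6-31G(d)//B3LYP-D3(BJ)/def2-SVP in the gas phase. The second brings a barrier that comes to 21.2 kcal/mol in electronic energy above the separated molecules at M06-2X/6-311+G(d,p)//B3LYP-D3(BJ)/def2-SVP in the gas phase. The third brings a barrier that comes to 22.6 kcal/mol in electronic energy above the separated molecules at M06-2X/def2-TZVP//B3LYP-D3(BJ)/def2-SVP in the gas phase. One functional remains, and with it I reach a barrier that comes to 23.9 kcal/mol in electronic energy above the separated molecules at ωB97M-V/def2-TZVP//B3LYP-D3(BJ)/def2-SVP in the gas phase.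

Now the right side against the left, in the same order. The optimisation's level has a reaction energy of 0.7 kcal/mol in electronic energy between the separate, relaxed molecules of the two sides at B3LYP-D3(BJ)/def2-SVP in the gas phase. The next single point has a reaction energy of -0.6 kcal/mol in electronic energy between the separate, relaxed molecules of the two sides at B3LYP/def2-SVP//B3LYP-D3(BJ)/def2-SVP in the gas phase. The second functional brings a reaction energy of 0.8 kcal/mol in electronic energy between the separate, relaxed molecules of the two sides at M06-2X/6-31G(d)//B3LYP-D3(BJ)/def2-SVP in the gas phase. Its next basis set brings a reaction energy of -0.4 kcal/mol in electronic energy between the separate, relaxed molecules of the two sides at M06-2X/6-311+G(d,p)//B3LYP-D3(BJ)/def2-SVP in the gas phase. Its third brings a reaction energy of 0.2 kcal/mol in electronic energy between the separate, relaxed molecules of the two sides at M06-2X/def2-TZVP//B3LYP-D3(BJ)/def2-SVP in the gas phase. The remaining functional brings a reaction energy of 1.4 kcal/mol in electronic energy between the separate, relaxed molecules of the two sides at ωB97M-V/def2-TZVP//B3LYP-D3(BJ)/def2-SVP in the gas phase.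

Back to the barrier. I now set each level against the one that found the geometry, keeping the order. I start in the same basis set. Going from B3LYP-D3(BJ)/def2-SVP to B3LYP/def2-SVP//B3LYP-D3(BJ)/def2-SVP, in electronic energy in the gas phase, raises the barrier, counted from the separated molecules, by 4.5 kcal/mol. Then I take the second functional, one basis set at a time. Going from B3LYP-D3(BJ)/def2-SVP to M06-2X/6-31G(d)//B3LYP-D3(BJ)/def2-SVP, in electronic energy in the gas phase, raises the barrier, counted from the separated molecules, by 5.5 kcal/mol. Going from B3LYP-D3(BJ)/def2-SVP to M06-2X/6-311+G(d,p)//B3LYP-D3(BJ)/def2-SVP, in electronic energy in the gas phase, raises the barrier, counted from the separated molecules, by 4.9 kcal/mol. Going from B3LYP-D3(BJ)/def2-SVP to M06-2X/def2-TZVP//B3LYP-D3(BJ)/def2-SVP, in electronic energy in the gas phase, raises the barrier, counted from the separated molecules, by 6.3 kcal/mol. One comparison is left. Going from B3LYP-D3(BJ)/def2-SVP to ωB97M-V/def2-TZVP//B3LYP-D3(BJ)/def2-SVP, in electronic energy in the gas phase, raises the barrier, counted from the separated molecules, by 7.6 kcal/mol.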